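Ethyl on one ketene, bromine on the other, each on the end carbon: `CC[CH:6]=[C:3]=O.BrC=[C:9]=[O:4]>>CC[C@@H:6]1[C:3](=O)[O:4]/[C:9]1=C\Br`. As drawn, from left to right, this step is a [2+2] cycloaddition of two ketenes to a 4-alkylidene beta-lactone (the diketene type).

Reading the ethyl ketene: C6 is the end carbon, bearing the ethyl group and one hydrogen, and it is doubly bonded to C3. C3 is the central carbon of that ketene, and it also carries a doubly bonded oxygen with no label. Reading the bromo ketene: the end carbon bears the bromine and one hydrogen, and it has no label. C9 is the central carbon, doubly bonded to that end carbon on one side and to O4 on the other.

Note to self: the two ketenes use different parts. The ethyl ketene reacts through its carbon-carbon double bond, C6-C3. The bromo ketene reacts through its carbon-oxygen double bond, C9-O4, and the carbon bearing the bromine gets no new bond.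

Two bonds form. C6-C9 joins the end carbon of the ethyl ketene to the central carbon of the bromo ketene. C3-O4 joins the central carbon of the ethyl ketene to the oxygen of the bromo ketene. C6-C3 drops to a single bond, and C9-O4 drops to a single bond.

Also easy to mix up: O4 is the oxygen that ends up in the ring, and the unlabelled oxygen remains a carbonyl oxygen on C3.

New in the product is a four-membered ring of C6, C3, O4 and C9. C6 now bears the ethyl group and its hydrogen as a stereocentre, as drawn. C9 carries an exocyclic double bond to the carbon bearing the bromine.

Counted from the separated molecules; in this class two molecules meet at the saddle point; all at B3LYP-D3(BJ)/def2-SVP in the gas phase, the geometries and harmonic frequencies too. Vibrations keep half a quantum each even at absolute zero: the zero-point energy; its change on the way to the saddle point goes into the barrier. This reaction's barrier: 11.6 kcal/mol in electronic energy, 13.3 kcal/mol with zero-point energy; the correction is +1.7 kcal/mol. 272 reactions counted for the class: a median correction of +1.3 kcal/mol, four in five between +0.8 kcal/mol and +1.9 kcal/mol. What to try on a further reaction of the class: add 1.3 kcal/mol, allow a margin of 0.6 kcal/mol; at least four cases in five stayed inside that. Here: 12.9 kcal/mol by the sum, 13.3 kcal/mol by the calculation: 0.4 kcal/mol apart, inside the margin.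

How often such an estimate holds was counted on some computed cases of the class; for further cases it may hold less often.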